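`CC(C)/[CH:1]=[S+:6]/[O-:8].COC(=O)C[C:4]#[C:7]C`

The ring in which the bonds change has five atoms, C1, S6 and O8 from one partner and C4 and C7 from the other, and the reaction as drawn is `CC(C)/[CH:1]=[S+:6]/[O-:8].COC(=O)C[C:4]#[C:7]C>>COC(=O)C[C:4]1=[C:7](C)[O:8][S:6][C@H:1]1C(C)C`. The step drawn here, read from left to right, is a 1,3-dipolar cycloaddition of a sulfine (a thiocarbonyl oxide) to an alkyne. Take the structures from the left, the way you read a scheme at the hood. The sulfine `CC(C)/[CH:1]=[S+:6]/[O-:8]` carries an isopropyl group on C1, with S6 between C1 and O8. The alkyne `C[C:7]#[C:4]CC(=O)OC` carries a methyl group on C7 and, on C4, a methylene bearing the ester group. Two bonds form: C1-C4 and O8-C7. C1-S6 drops to a single bond, and C4-C7 goes from a triple bond to a double bond. The product `COC(=O)CC1=C(C)OS[C@H]1C(C)C` is a five-membered ring holding one sulfur and one oxygen, joined to each other.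

How high is the saddle point between these two molecules and that ring? And when somebody quotes "the barrier" of this step, which number do they mean, and how far does it move from one kind of energy to the next?

To pin down the starting figure: barriers are counted from the separated molecules; unless something else is named they are given in electronic energy, in the gas phase, at ωB97M-V/def2-TZVP//B3LYP-D3(BJ)/def2-SVP. For this step the calculation arrives at a barrier of 21.0 kcal/mol in electronic energy above the separated molecules at ωB97M-V/def2-TZVP//B3LYP-D3(BJ)/def2-SVP in the gas phase. Zero-point energy is the next entry, and going from electronic energy to electronic energy with zero-point energy at B3LYP-D3(BJ)/def2-SVP in the gas phase raises the barrier, counted from the separated molecules, by 1.7 kcal/mol. The same saddle point then shows a barrier of 22.7 kcal/mol in electronic energy with zero-point energy above the separated molecules at ωB97M-V/def2-TZVP//B3LYP-D3(BJ)/def2-SVP in the gas phase. Enthalpy comes next, with a barrier of 22.0 kcal/mol in enthalpy above the separated molecules at ωB97M-V/def2-TZVP//B3LYP-D3(BJ)/def2-SVP in the gas phase. Going from electronic energy to enthalpy at B3LYP-D3(BJ)/def2-SVP in the gas phase moves the barrier, counted from the separated molecules, by 1.0 kcal/mol, which counts as about the same. Then comes free energy, where the step has a barrier of 36.6 kcal/mol in free energy (harmonic, 1 atm) above the separated molecules at ωB97M-V/def2-TZVP//B3LYP-D3(BJ)/def2-SVP in the gas phase. Going from electronic energy to free energy (harmonic, 1 atm) at B3LYP-D3(BJ)/def2-SVP in the gas phase raises the barrier, counted from the separated molecules, by 15.6 kcal/mol. Treating the low modes after Grimme gives a barrier of 37.2 kcal/mol in free energy (low modes after Grimme, 1 atm) above the separated molecules at ωB97M-V/def2-TZVP//B3LYP-D3(BJ)/def2-SVP in the gas phase.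

The standard state for a free energy of dissolved molecules is each species at unit molar concentration. On that footing the harmonic treatment comes to a barrier of 34.7 kcal/mol in free energy (harmonic, 1 M) above the separated molecules at ωB97M-V/def2-TZVP//B3LYP-D3(BJ)/def2-SVP in the gas phase. With the low modes treated after Grimme, the step carries a barrier of 35.3 kcal/mol in free energy (low modes after Grimme, 1 M) above the separated molecules at ωB97M-V/def2-TZVP//B3LYP-D3(BJ)/def2-SVP in the gas phase.

Where does the step lead? The path has a reaction energy in electronic energy between the minima at the two ends of the path at B3LYP-D3(BJ)/def2-SVP in the gas phase that comes to -57.4 kcal/mol. It also has a reaction energy in electronic energy between the minima at the two ends of the path at ωB97M-V/def2-TZVP//B3LYP-D3(BJ)/def2-SVP in the gas phase that comes to -48.9 kcal/mol.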